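The groups at the reacting atoms can be read straight off the drawing of the step, `C/[CH:8]=[N:2]\C[C:3](=O)[O:7]O>>C[C@@H:8]([N:2]1C[C:3]1=O)[O:7]O`. The steps of one class all share one pattern of changing bonds between the same elements; in this step a carbon-nitrogen bond forms, a carbon-oxygen bond forms, a carbon-oxygen bond breaks and a carbon-nitrogen double bond becomes a single bond; the members are steps that start from one molecule, taken from a public data set and computed anew. Of a structure only the changing bonds, and which of them have an atom in common, decide on membership; 9 non-hydrogen atoms is the largest member's size. The starting molecule is one open chain with an imine at one end. C8 carries a methyl group and a hydrogen and is double-bonded to N2. On its other side N2 carries a methylene group, and that methylene carbon is bonded to C3. C3 is the carbonyl carbon of a peroxy acid group and is joined by a single bond to O7, which carries the terminal hydroxyl group. The methylene carbon is the one atom between N2 and C3. Both sides of the step hold the same atoms, so the product is an isomer of the reactant. In the step, N2-C3 forms, C8-O7 forms, C3-O7 breaks and C8-N2 drops to a single bond. At the saddle point C3, N2, C8 and O7 form a ring of four atoms. The product holds a new three-membered ring, an aziridinone, made up of N2, the methylene carbon and the carbonyl carbon C3. Outside that ring, C8 now bears the methyl group, a hydrogen, N2 and O7, and it is drawn as a stereocentre. O7 is now part of a hydroperoxy group on C8. The geometries come from B3LYP-D3(BJ)/def2-SVP; the barriers, electronic energies in the gas phase, count from the minimum at the reactant end of the path. The barrier of this step: 63.2 kcal/mol at M06-2X/def2-TZVP; 61.3 kcal/mol at ωB97M-V/def2-TZVP; the move, -1.9 kcal/mol. Eight of ten of the 74 steps of its class computed alike show a move between -3.7 kcal/mol and -1.8 kcal/mol, with a median of -2.6 kcal/mol: this step lies inside that span. For a next step of this class computed alike, add the class's median to its barrier at M06-2X/def2-TZVP and allow 1.1 kcal/mol either way for the barrier at ωB97M-V/def2-TZVP: it held in eight of ten or more of these steps. This step's own barriers, 63.2 kcal/mol at M06-2X/def2-TZVP and 61.3 kcal/mol at ωB97M-V/def2-TZVP, differ by 1.9 kcal/mol; with the median added the sum reads 60.6 kcal/mol and misses by 0.7 kcal/mol: within the allowance. This step is one of the 74 steps counted.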